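`[CH:8]#[N+:9][NH-:3].C[Si](C)(C)[C:2]#[CH:5]`

Which bonds change when a nitrile imine meets a silyl alkyne in this step, and how is its barrier to be read for this reaction and for a further one of its class?

A trimethylsilyl group sits on C2 of the alkyne and one hydrogen on C5, while C8 and N3, the two ends of the other partner, each carry one hydrogen and no further substituent, as drawn in `[CH:8]#[N+:9][NH-:3].C[Si](C)(C)[C:2]#[CH:5]>>C[Si](C)(C)[c:2]1[cH:8][n:9][nH:3][cH:5]1`. The step drawn here, read from left to right, is a 1,3-dipolar cycloaddition of a nitrile imine to an alkyne.

The nitrile imine `[CH:8]#[N+:9][NH-:3]` is a chain of three heavy atoms. C8 is joined to N9 by a triple bond, and N9 is joined to N3 by a single bond. N9 bears a positive formal charge and N3 a negative formal charge. The alkyne `[CH:5]#[C:2][Si](C)(C)C` is terminal: C2 and C5 are joined by a triple bond, and the silicon on C2 carries three methyl groups. Neither partner holds a ring.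

Two bonds form. C8-C2 is a new bond between the carbon end of the chain and the alkyne carbon that bears silicon. N3-C5 is a new bond between the nitrogen end of the chain and the alkyne carbon that bears hydrogen. Written with localised bonds, C8-N9 drops to a double bond, and C2-C5 drops to a double bond. At the saddle point the reacting atoms C2, C5, C8, N9 and N3 form a ring of five atoms.

The product `C[Si](C)(C)[c:2]1[cH:8][n:9][nH:3][cH:5]1` is a pyrazole, a neutral five-membered ring closed by the two new bonds, with the silyl group on C2, one hydrogen each on C5, C8 and N3, and none on N9.

Both barriers count from the separated molecules, at B3LYP-D3(BJ)/def2-SVP, with geometries and harmonic frequencies of that level, as ideal gases at 298.15 K and 1 atm each; in this class two molecules meet at the saddle point. The Gibbs free energy of activation is the electronic barrier plus the changes in zero-point energy and thermal enthalpy, plus the entropy term, which is minus the temperature times the change in entropy. The barrier goes from 4.6 kcal/mol in electronic energy to 16.3 kcal/mol in free energy: by +11.7 kcal/mol. The entropy term alone comes to +11.1 kcal/mol: at the saddle point two molecules move as one unit, and free motion has turned into vibration. Over 108 counted reactions of the class: a median of +12.3 kcal/mol, +11.3 kcal/mol to +13.9 kcal/mol for four in five; here it lies inside that range. For a further reaction of the class: its electronic barrier plus 12.3 kcal/mol, margin 1.6 kcal/mol: enough in at least four of five counted reactions. This reaction's own sum, 16.9 kcal/mol, misses the computed 16.3 kcal/mol by 0.6 kcal/mol: inside the margin.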